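`CC[O:7][C@:8]1(COC(C)=O)[N:9]=[N:1]1>>CC[O:7][C:8]COC(C)=O.[N:9]#[N:1]`

`CC[O:7][C@@:8]1(CCOC)[N:9]=[N:1]1>>CC[O:7][C:8]CCOC.[N:9]#[N:1]`

Each of the two reactions drawn here, read from left to right, is a loss of dinitrogen from a diazirine to a carbene.

The single change between the two structures lies in the side chain on C8: a methylene carbon is bonded to C8 in both molecules, and this carbon bears an acetoxy group in the acetoxy member and a methoxymethyl group in the methoxymethyl member. The changed group therefore sits on neither a ring atom nor O7. C8 is the atom that loses bonds, the methylene carbon is next to it, and the changed group is attached to that methylene carbon. The rest of the drawing is common to both members. Each reactant contains a three-membered ring of C8, N9 and N1, with N9 and N1 joined by a double bond, and C8 also carries an ethoxy group through O7. In each reaction, two bonds break, C8-N9 and C8-N1, and no new bond forms between separate atoms. N9 and N1 depart as dinitrogen, drawn with a triple bond. The other product is the carbene, in which C8 has two bonds, one to O7 and one to the methylene carbon.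

At 1.0 kcal/mol or less a gap counts as too close to call; the barriers are given in electronic energy, in the gas phase; both levels use one set of geometries, optimised at B3LYP-D3(BJ)/def2-SVP; the two barriers have the same kind of zero: the reactant at its lowest located minimum.

For the acetoxy member the barrier at B3LYP/def2-SVP is 27.3 kcal/mol, for the methoxymethyl member it is 29.5 kcal/mol, a gap of 2.2 kcal/mol with the acetoxy member as the lower.

At B3LYP-D3(BJ)/def2-SVP the barrier is 25.9 kcal/mol for the acetoxy member and 28.7 kcal/mol for the methoxymethyl member; between the two lies a gap of 2.8 kcal/mol, the acetoxy member being the lower.

Set against B3LYP/def2-SVP, B3LYP-D3(BJ)/def2-SVP moves the acetoxy member's barrier by -1.4 kcal/mol and the methoxymethyl member's by -0.8 kcal/mol: the gap (the methoxymethyl member's barrier less the acetoxy member's) goes from +2.2 kcal/mol to +2.8 kcal/mol and so moves by 0.6 kcal/mol.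

Over 102 counted pairs, made of 78 reactions of this class, a single barrier moves by a median of 0.5 kcal/mol, the gap of a pair by a median of 0.4 kcal/mol, signs left aside; eight of ten gaps stay within 0.7 kcal/mol; among the 61 pairs with a called gap at B3LYP/def2-SVP the order is the same at B3LYP-D3(BJ)/def2-SVP for 55, the other way round for none and too close to call for 6; the count takes in this pair too.

Should a further pair of this class come up, carry the gap over from B3LYP/def2-SVP to B3LYP-D3(BJ)/def2-SVP unchanged and allow 0.7 kcal/mol, which covers eight cases of ten; against a gap's 0.4 kcal/mol, a barrier's own median move is 0.5 kcal/mol: more, but not twice as much; what is counted is what the change of level does to a pair's gap, not the error of either level.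

Worked on this pair: a move of 0.6 kcal/mol, within the allowance of 0.7 kcal/mol; the pair's order holds: the acetoxy member has the lower barrier at B3LYP/def2-SVP and at B3LYP-D3(BJ)/def2-SVP.

How often such an estimate holds was counted on some computed cases of the class; for further cases it may hold less often.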